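`[H]/N=C(C)\[C:8](C)=[N:4]/[CH2:3][CH:9]=[CH2:2]`

The forecaster thought at once of a six-membered ring of reacting atoms, made of C8, N4, C3, C9, C2 and H2. To the forecaster this was a fragmentation in which a hydrogen is handed round that ring.

What do the drawn structures say? The reactant is `[H]/N=C(C)\[C:8](C)=[N:4]/[CH2:3][CH:9]=[CH2:2]`. It holds two carbon-nitrogen double bonds side by side, and N4 carries an allyl group made of C3, C9 and C2. The products are `[H]/N=C(/C)[CH:8](C)[N:4]=[CH2:3]` and `[CH:2]#[CH:9]`. Between the two pictures C8-H2 forms. C2-H2 breaks and C3-C9 breaks. In the first product C8 bears four single bonds.

How high should the barrier be? The forecaster reasoned that H2 sits on a vinylic carbon and that its bond would therefore be strong. It reasoned that the small alkyne product would be costly in energy. The forecaster argued that saturating C8 would give up the conjugation of the two imine groups. From these three points the forecaster concluded that the step would be strongly endothermic, and it expected a barrier above those of ordinary fragmentations of this type.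

Where should the transition state lie? The forecaster inferred from the expected endothermic balance that the transition state would be late. It expected C3-C9 to be well stretched and the new C8-H2 contact to be fairly short. The forecaster pictured the hydrogen transfer as advanced but incomplete.

What is the geometry at the saddle point? The calculation gives 1.26 Å for C8-H2 and 1.52 Å for C2-H2 and 2.09 Å for C3-C9 at the transition state. On the two bonds to the hydrogen: C8-H2 at the transition state, 1.26 Å, is shorter than C2-H2, 1.52 Å.

How far has each bond changed? A word on the quantities is needed here: the charges are IAO charges and the bond orders are of Wiberg's kind, in the IAO basis, at B3LYP-D3(BJ)/def2-SVP on the data set's geometries. The calculation gives C8-H2 with a bond order of 0.59 at the transition state, C2-H2 with a bond order of 0.32 and C3-C9 with a bond order of 0.41. On the shares of change: C8-H2 stands at 64% of its change in bond order, and C2-H2 stands at 66% of its change in bond order. For the carbon-carbon bond, C3-C9 stands at 59% of its change in bond order. On the average, the three forming and breaking bonds have made 63% of their change in bond order on average. The calculation also gives a synchronicity of 0.97 at the transition state.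

What of the bonds that only change their order? The calculation gives C9-C2 with a bond order of 2.46 at the transition state, C3-N4 with a bond order of 1.56 and C8-N4 with a bond order of 1.23.

What does the moving hydrogen carry? The calculation gives H2 with a charge of 0.13 e, between C2 with a charge of -0.24 e and C8 with a charge of 0.03 e.

How are the energies counted? For this text, barriers are counted from the reactant as the data set optimised it on its own; unless something else is named they are given in electronic energy, in the gas phase, at B3LYP-D3/TZVP. The saddle point and the energies, at B3LYP-D3/TZVP, come from the RGD1 data set, which assigned the saddle point to this reaction with a trained classifier and reports no path followed from it at a DFT level; ours, on the data set's geometries, are the bond orders and charges, at B3LYP-D3(BJ)/def2-SVP.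

What does the climb cost? The calculation gives a barrier in electronic energy at B3LYP-D3/TZVP in the gas phase (above the reactant as the data set optimised it on its own) that comes to 69.8 kcal/mol.

What is the balance of the two sides? The calculation gives a reaction energy in electronic energy at B3LYP-D3/TZVP in the gas phase (between the molecules of the two sides, each as the data set optimised it on its own) that comes to 41.1 kcal/mol.

And the way back? The calculation gives a reverse barrier in electronic energy at B3LYP-D3/TZVP in the gas phase (above the separate products, each as the data set optimised it on its own) that comes to 28.7 kcal/mol.

Now the verdicts, one at a time. On the barrier: the blind forecast of 58.0 kcal/mol for the barrier in electronic energy at B3LYP-D3/TZVP in the gas phase (above the reactant as the data set optimised it on its own) was 11.8 kcal/mol too low.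

On the position of the transition state: the blind forecast that the transition state would be late holds: the transition state is late.

On the forming bond to hydrogen: the blind forecast of 1.38 Å for C8-H2 at the transition state was 0.12 Å too long, which counts as a hit.

On the breaking carbon-carbon bond: the forecast of 2.15 Å for C3-C9 was 0.06 Å too long, which counts as a hit.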